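Two hydrogens, two acceptors, one ring. The forecaster thought of a cyclic transfer of both hydrogens from the amine to the cumulene. I set the pieces out before going on.

The molecules are `CC[CH2:9][NH2:8]` and `N=[C:2]=[NH:4]`, and partner A is `CC[CH2:9][NH2:8]`, which bears H8, H9, N8 and C9, and partner B is `N=[C:2]=[NH:4]`, which bears C2 and N4. The whole step is `CC[CH2:9][NH2:8].N=[C:2]=[NH:4]>>[H]/[N:8]=[CH:9]/CC.[H]/N=[CH:2]/[NH2:4]`. I read the bonds off the drawing. C9-H9 breaks. N8-H8 breaks. C2-H9 forms. N4-H8 forms. The reacting atoms close a ring of six. The products are `[H]/N=C/CC` and `[H]/N=C/N`.

Now the forecast. The forecaster reasoned that the lone pair on N8 pushes density toward C9, so that H9 should leave with hydride character toward C2. The forecaster held that N4 would take H8 with protic character. It reasoned that both hydrogens would move in the same event. The forecaster expected the ring and the stretching of the bond from carbon to hydrogen to cost energy before the new bond could give anything back, and from that cost it guessed its barrier. The forecaster expected H8 to sit near the midpoint between N8 and N4, with the old bond stretched and the new one still longer than the old. The forecaster concluded that the transition state would be central.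

I turn to the calculation, geometry to begin with. The saddle point has 1.27 Å for C2-H9 and 1.52 Å for N4-H8 and 1.49 Å for C9-H9 and 1.13 Å for N8-H8 at the transition state. For reference, the path starts with an N8-H8 distance of 1.02 Å at the reactant end of the path and a C9-H9 distance of 1.12 Å. The calculation gives a single imaginary frequency of 857i cm-1.

How far has each bond gone? A word on the measures: the charges are IAO charges and the bond orders are of Wiberg's kind, in the IAO basis, at B3LYP-D3(BJ)/def2-SVP. On the hydride side, C9-H9 has covered 64% of the way to its product bond order at the transition state, and C2-H9 has covered 63% of the way to its product bond order. On the proton side, N8-H8 has covered 32% of the way to its product bond order, and N4-H8 has covered 31% of the way to its product bond order. Between the two forming bonds, at the transition state, N4-H8 is less advanced than C2-H9. Over the whole set, the four forming and breaking bonds have made 47% of their change in bond order on average at the transition state. The calculation also finds that along the path the bonds change in one stage.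

Where does the charge go? The calculation finds that partner A has given up 0.35 e of charge at the transition state.

Now I need the height. The convention: energies are given in electronic energy at M06-2X/def2-TZVP//B3LYP-D3(BJ)/def2-SVP in the gas phase, unless something else is named, and a barrier is counted from the separated molecules. The calculation gives a barrier of 43.0 kcal/mol in electronic energy above the separated molecules at M06-2X/def2-TZVP//B3LYP-D3(BJ)/def2-SVP in the gas phase. For the two sides it gives a reaction energy of -1.3 kcal/mol in electronic energy between the separate, relaxed molecules of the two sides at M06-2X/def2-TZVP//B3LYP-D3(BJ)/def2-SVP in the gas phase. What makes up the climb at the level of the geometry? There, the 41.6 kcal/mol of electronic energy to distort partner A, the 35.4 kcal/mol of electronic energy to distort partner B and the electronic interaction energy of -45.2 kcal/mol between them add up to the barrier of 31.8 kcal/mol in electronic energy above the separated molecules at B3LYP-D3(BJ)/def2-SVP in the gas phase.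

I take the guesses one at a time. On the height: the blind forecast of 32.0 kcal/mol for the barrier in electronic energy above the separated molecules at M06-2X/def2-TZVP//B3LYP-D3(BJ)/def2-SVP in the gas phase came out 11.0 kcal/mol too low. On the bond that H8 leaves: the blind forecast of 1.20 Å for N8-H8 at the transition state came out 0.07 Å too long, which counts as a hit. On the bond that H8 makes: the forecast of 1.30 Å for N4-H8 came out 0.22 Å too short. On the place of the saddle point along the way: the blind forecast that the transition state would be central holds: this is a central transition state.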